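Student: Can you take me through this step and tell me what its barrier comes to?

Tutor: Gladly. Start with the drawing, reactant on the left and product on the right: `C[B:2](C)[C@H:7]1[CH:4]=[CH:8][CH:3]=[C:1]1c1ccccc1>>C[B:2](C)[C@@:1]1(c2ccccc2)[CH:7]=[CH:4][CH:8]=[CH:3]1`. In the reactant, the boron atom B2 carries two methyl groups and is bonded to the ring carbon C7, which also bears one hydrogen. Directly beside C7 in the ring stands C1, which bears a phenyl group and no hydrogen. As drawn, from left to right, this step is a [1,5]-sigmatropic shift of a boryl group around a cyclopentadiene ring.

Now read the ring of the reactant. Its five carbons run C7, C4, C8, C3, C1 and back to C7. C7 is the one saturated ring carbon. The ring has two double bonds, C8-C4 and C1-C3, and the single bond C3-C8 joins them. C7-C4 is a single bond. The ring bond joining C1 and C7 is single on both sides of the arrow.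

Next, ask what has to change. B2-C7 breaks and B2-C1 forms, so the boron passes from C7 to its ring neighbour C1. The boron has three neighbours on both sides of the arrow: its two methyl carbons and one ring carbon. The double bonds of the ring change places as well. C1-C3 drops to a single bond, and so does C8-C4. C7-C4 rises to a double bond, and so does C3-C8.

In the product, C1 is the saturated ring carbon, bearing both the phenyl group and the boryl group. C7 keeps its hydrogen and is now a double-bonded ring carbon.

Geometries from B3LYP-D3(BJ)/def2-SVP; on them electronic energies in the gas phase, barriers from the reactant at its lowest located minimum. +0.7 kcal/mol: by so much this step's barrier moves from B3LYP-D3(BJ)/def2-SVP, 9.6 kcal/mol, to B3LYP-D3(BJ)/def2-TZVP, 10.3 kcal/mol. Eight of ten of the 46 steps of its class computed alike show a move between +0.3 kcal/mol and +0.9 kcal/mol, with a median of +0.7 kcal/mol: this step lies inside that span. In eight of ten or more of these steps the class's median, added to the barrier at B3LYP-D3(BJ)/def2-SVP, gave the barrier at B3LYP-D3(BJ)/def2-TZVP to within 0.4 kcal/mol: on a next step of the class computed alike allow for that much. For this step the sum is 10.3 kcal/mol and the barrier at B3LYP-D3(BJ)/def2-TZVP 10.3 kcal/mol: 0.0 kcal/mol apart, within the allowance; without the median added the miss is 0.7 kcal/mol; this step is one of the 46 steps counted.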